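Which bonds are made and lost in `CC[N+:7](=[CH2:4])[O-:1].Clc1ccc([C:3]#[CH:6])cc1>>CC[N:7]1[CH2:4][C:3](c2ccc(Cl)cc2)=[CH:6][O:1]1`, and how does this step stand within its class? In `[CH2:4]=[N+:7]([O-:1])CC`, N7 carries an ethyl group and the formal positive charge, O1 carries the formal negative charge, and C4 is a methylene end with two hydrogens, double-bonded to N7. In `[CH:6]#[C:3]c1ccc(Cl)cc1`, C3 carries a para-chlorophenyl group, C6 carries one hydrogen, and a triple bond joins the two carbons. The step drawn here, read from left to right, is a 1,3-dipolar cycloaddition of a nitrone to an alkyne. The product `CC[N:7]1[CH2:4][C:3](c2ccc(Cl)cc2)=[CH:6][O:1]1` is a neutral molecule built on a five-membered ring, with the ring atoms in the order O1, N7, C4, C3, C6. Two bonds are new on the product side. C4-C3 forms between the methylene carbon and the alkyne carbon that bears the aryl group. O1-C6 forms between the oxygen and the alkyne carbon that bears the hydrogen. Of the atom pairs bonded on the left, none is parted on the right. C4-N7 drops to a single bond. C3-C6, drawn triple on the left, is drawn double in the ring on the right. N7 and O1 carry no formal charge in the product. The comparison is of electronic energies in the gas phase; by reaction energy is meant the difference between the separate, relaxed molecules of the two sides; both levels are run on one set of geometries, from B3LYP-D3(BJ)/def2-SVP. The reaction energy of this step is -44.0 kcal/mol at B3LYP/def2-SVP, -50.1 kcal/mol at B3LYP-D3(BJ)/def2-SVP, a shift of -6.1 kcal/mol. Within the class, over 416 counted steps, shifts run from -8.7 kcal/mol to -5.4 kcal/mol in eight cases of ten, with a median of -6.9 kcal/mol; among those counted, this step lies inside that span. With a further step of this class in hand, its reaction energy at B3LYP/def2-SVP less 6.9 kcal/mol stands for the one at B3LYP-D3(BJ)/def2-SVP, allowing 1.8 kcal/mol, that span's farthest reach from its median; the margin is on the shift between the two levels alone, not on how accurate either level is. This step by the rule: -44.0 kcal/mol less 6.9 kcal/mol comes to -50.9 kcal/mol; the calculation at B3LYP-D3(BJ)/def2-SVP has -50.1 kcal/mol; the two values lie 0.8 kcal/mol apart, inside the margin.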